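Student: When this imine-substituted ketene closes up to the bicyclic ketone, what happens along the way, and how high is the climb?

Let us begin at the reactant end, with every bond as drawn. The starting molecule is `C/[N:8]=[C:9](\C)[CH:2]=[C:5]=[O:7]`. Read the chain from nitrogen: N8 carries a methyl group and is doubly bonded to C9, which carries a second methyl group. C9 is singly bonded to C2, the carbon with one hydrogen. C2 is doubly bonded to C5, and C5 is doubly bonded to O7. So the four atoms N8, C9, C2 and C5 make an open chain, with O7 at its far end.

Now the product, `C[N:8]1[CH:2]2[C:5](=[O:7])[C:9]12C`. Here C9-C5 forms and C2-N8 forms. The C9-C2 bond is then shared by two three-membered rings: one made of N8, C9 and C2, the other made of C2, C5 and C9. In the drawing C9-N8 drops to a single bond and C2-C5 drops to a single bond. O7 stays on C5 as a carbonyl oxygen.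

That leaves several open questions. How long are the two new contacts at the beginning of the stretch in which the bonds change, and what is the energy there? Where does the transition state lie? How high is the barrier? And where do the atoms stand at the end of that stretch?

Two conventions are needed for the answers. For the bonding, the charges are IAO charges and the bond orders are of Wiberg's kind, in the IAO basis. For the energies, unless something else is named, an energy here is an electronic energy at B3LYP-D3(BJ)/def2-SVP in the gas phase, and a barrier is counted from the minimum at the reactant end of the path.

Look at the two pairs of atoms that have to meet, C9 with C5 and C2 with N8. In the calculation, 3% into the stretch of the path in which the bonds change, the electronic energy at B3LYP-D3(BJ)/def2-SVP in the gas phase stands at 29.6 kcal/mol above the minimum at the reactant end of the path; C9-C5 is 2.17 Å long (bond order 0.10), C2-N8 is 2.27 Å long (0.07).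

The next thing to ask of each new bond is where along the stretch it reaches the midpoint of its change. For the carbon-carbon closure, C9-C5 is half changed at 50% of the stretch of the path in which the bonds change. For the carbon-nitrogen closure, C2-N8 is half changed at 62% of that stretch.

Where is the top of the path? The computed profile shows that the transition state lies at 61% of that stretch, and judged by how far the bond changes have come, the transition state is central. As for the shape of the profile, the path runs in one stage.

How high is that top? The path's own level yields a barrier in electronic energy above the minimum at the reactant end of the path at B3LYP-D3(BJ)/def2-SVP in the gas phase that comes to 75.3 kcal/mol. Single-point energies on the same geometries yield a barrier in electronic energy above the minimum at the reactant end of the path at ωB97M-V/def2-TZVP//B3LYP-D3(BJ)/def2-SVP in the gas phase that comes to 75.6 kcal/mol.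

Finally, go to the product end and look again at the same two contacts, now the edges that close the two small rings. There, 99% into the stretch of the path in which the bonds change, the electronic energy at B3LYP-D3(BJ)/def2-SVP in the gas phase stands at 56.4 kcal/mol above the minimum at the reactant end of the path; C9-C5 is 1.46 Å long (bond order 0.98), C2-N8 is 1.56 Å long (0.90).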